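`CC(=O)OC[C:2]1=[CH:3][C@H:5](C)[S:8](=O)(=O)[CH2:1]1>>CC(=O)OC[C:2](/[CH:3]=[CH:5]/C)=[CH2:1].O=[S:8]=O`

`CC(=O)N(C)[C:2]1=[CH:3][C@@H:5](C)[S:8](=O)(=O)[CH2:1]1>>CC(=O)N(C)[C:2](/[CH:3]=[CH:5]/C)=[CH2:1].O=[S:8]=O`

Each of the two reactions drawn here, read from left to right, is a cheletropic loss of sulfur dioxide from a 3-sulfolene to a diene.

Both the acetoxymethyl member and the acetyl(methyl)amino member start from the same kind of molecule, a five-membered cyclic sulfone with four carbons and one sulfur in the ring. In each, S8 carries two oxygens and is bonded to C1, a methylene carbon, and to C5, which bears a methyl group and a hydrogen. C2 and C3 share the double bond of the ring. The drawn change is also common to both: C5-S8 and C1-S8 break, and no bond forms between atoms that were unbonded. C5-C3 rises to a double bond, C2-C1 rises to a double bond, and C3-C2 drops to a single bond. The one group that differs stands on C2. In the acetoxymethyl member, C2 carries a methylene carbon bonded to the oxygen of an acetate ester; in the acetyl(methyl)amino member, C2 carries a nitrogen bearing a methyl group and an acetyl group. C2 is thus directly bonded to C1, one of the two carbons that lose their bond to S8. Each reaction gives sulfur dioxide, made up of S8 and its two oxygens, and an open-chain diene with the varied group on C2, the methyl group on C5, and the double bond between C3 and C5 drawn trans.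

Both levels use one set of geometries, optimised at B3LYP-D3(BJ)/def2-SVP; all barriers here are electronic energies in the gas phase; a barrier means, for both members, the height above the reactant at its lowest located minimum; which barrier is the lower is said only for gaps over 1.0 kcal/mol. The acetoxymethyl member's barrier stands at 16.2 kcal/mol and the acetyl(methyl)amino member's at 19.2 kcal/mol at B3LYP-D3(BJ)/def2-SVP; the acetoxymethyl member's is the lower by 3.0 kcal/mol. The acetoxymethyl member comes to a barrier of 30.7 kcal/mol at ωB97M-V/def2-TZVP, the acetyl(methyl)amino member to one of 32.6 kcal/mol; the acetoxymethyl member's is the lower by 1.9 kcal/mol. The acetoxymethyl member's barrier moves by +14.5 kcal/mol from B3LYP-D3(BJ)/def2-SVP to ωB97M-V/def2-TZVP, the acetyl(methyl)amino member's by +13.4 kcal/mol: the gap (the acetyl(methyl)amino member's barrier less the acetoxymethyl member's) goes from +3.0 kcal/mol to +1.9 kcal/mol and so moves by 1.1 kcal/mol. Across 397 counted pairs of 293 reactions in this class, the same change of level moves a barrier by 13.9 kcal/mol in the median and a pair's gap by 0.6 kcal/mol, sizes without sign; eight of ten gaps move by 1.1 kcal/mol or less; counted over the 225 pairs whose gap is called at B3LYP-D3(BJ)/def2-SVP: the same order at ωB97M-V/def2-TZVP in 188, the other order in none, too close to call in 37; the count takes in this pair too. When a further pair of the class is taken up, the gap at ωB97M-V/def2-TZVP is usually found within 1.1 kcal/mol of the gap at B3LYP-D3(BJ)/def2-SVP; a single barrier is another matter: its median move, 13.9 kcal/mol, is at least twice the gap's, 0.6 kcal/mol; how true either level is lies outside these numbers. Here the gap moves by 1.1 kcal/mol, which is within the allowance of 1.1 kcal/mol; the order of the two holds, with the acetoxymethyl member the lower at B3LYP-D3(BJ)/def2-SVP as at ωB97M-V/def2-TZVP.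

How often such an estimate holds was counted on some computed cases of the class; for further cases it may hold less often.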